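`C[S@:3](=[O:7])[C:5]1(CC#N)CCCC[CH2:6]1`

On the board we have a six-membered carbon ring: its C5 carries a cyanomethyl arm and the sulfur S3, that sulfur holds a methyl group and the oxygen O7, and the ring neighbour C6 carries the named hydrogen H6. Written out, the step is `C[S@:3](=[O:7])[C:5]1(CC#N)CCCC[CH2:6]1>>C[S:3][OH:7].N#CC[C:5]1=[CH:6]CCCC1`. One molecule gives two. Let us walk through the drawing bond by bond. H6-O7 forms, while H6-C6 and C5-S3 break, C6-C5 rises to a double bond, and S3-O7 drops to a single bond. The cyanomethyl arm stays on the ring, and the sulfur leaves with its methyl group and its oxygen. As drawn, from left to right, this step is a sulfoxide syn elimination.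

We hold the geometries fixed: the saddle point and the minima on both sides are optimised at B3LYP-D3(BJ)/def2-SVP, and every other level is a single point on those geometries. How high is the barrier to carrying H6 across to O7 as C5-S3 breaks? And how far does that number differ from level to level on the same structures? Unless something else is named, an energy here is an electronic energy at B3LYP-D3(BJ)/def2-SVP in the gas phase and a barrier is counted from the reactant at its lowest located minimum.

We begin with the shifts that the calculation gives, taking one level at a time. Going from B3LYP-D3(BJ)/def2-SVP to M06-2X/6-311+G(d,p)//B3LYP-D3(BJ)/def2-SVP, in electronic energy in the gas phase, raises the barrier, counted from the reactant at its lowest located minimum, by 6.5 kcal/mol. Now we keep that functional and change the basis set. Going from B3LYP-D3(BJ)/def2-SVP to M06-2X/def2-TZVP//B3LYP-D3(BJ)/def2-SVP, in electronic energy in the gas phase, raises the barrier, counted from the reactant at its lowest located minimum, by 10.6 kcal/mol. Then we stay on that basis set and change the functional. Going from B3LYP-D3(BJ)/def2-SVP to ωB97M-V/def2-TZVP//B3LYP-D3(BJ)/def2-SVP, in electronic energy in the gas phase, raises the barrier, counted from the reactant at its lowest located minimum, by 11.7 kcal/mol.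

What are the barriers themselves, taking the levels in that same order? On the geometries optimised at B3LYP-D3(BJ)/def2-SVP, the saddle point's and those of the minima on both sides, the barrier in electronic energy above the reactant at its lowest located minimum in the gas phase comes to 26.4 kcal/mol at B3LYP-D3(BJ)/def2-SVP, 32.9 kcal/mol at M06-2X/6-311+G(d,p), 37.0 kcal/mol at M06-2X/def2-TZVP and 38.1 kcal/mol at ωB97M-V/def2-TZVP.

Now we turn to the far end of the path, with the reactant on one side and the two products, each relaxed on its own, on the other. How do the two sides stand at each level? The geometry's own level has an 11.7 kcal/mol reaction energy at B3LYP-D3(BJ)/def2-SVP in the gas phase, in electronic energy, between the separate, relaxed molecules of the two sides. The first single point comes to an 8.9 kcal/mol reaction energy at M06-2X/6-311+G(d,p)//B3LYP-D3(BJ)/def2-SVP in the gas phase, in electronic energy, between the separate, relaxed molecules of the two sides. With the basis set changed, the calculation has a 14.4 kcal/mol reaction energy at M06-2X/def2-TZVP//B3LYP-D3(BJ)/def2-SVP in the gas phase, in electronic energy, between the separate, relaxed molecules of the two sides. With the functional changed as well, we write down a 16.5 kcal/mol reaction energy at ωB97M-V/def2-TZVP//B3LYP-D3(BJ)/def2-SVP in the gas phase, in electronic energy, between the separate, relaxed molecules of the two sides.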